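`C=CC[N:6]=[N+:2]=[N-:1].CO[C:7](C)=[CH2:8]`

Five atoms make up the ring in which the bonds change: N6, N2 and N1 of the azide, and C7 and C8 of the alkene. A careful reader takes nothing on trust, so the drawing comes first. The reaction as drawn is `C=CC[N:6]=[N+:2]=[N-:1].CO[C:7](C)=[CH2:8]>>C=CC[N:6]1[N:2]=[N:1][C@@:7](C)(OC)[CH2:8]1`. As drawn, from left to right, this step is a 1,3-dipolar cycloaddition of an azide to an alkene.

Read it atom by atom. N6 carries the allyl group, N2 bears the formal positive charge and N1 the formal negative charge. C7 carries a methyl group and a methoxy group, and C8 is a methylene end. N1 and N6 are the two ends of the azide chain, with N2 between them. C7 and C8 are the two ends of the alkene double bond. The carbon-carbon double bond of the allyl group stands unchanged on both sides of the arrow.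

On the right of the arrow, N6 is joined to C8 and N1 is joined to C7. N6-C8 is a new bond, N1-C7 is a new bond, and N2 gains no new partner. So two bonds form and the ring closes. C8-C7 drops to a single bond. N6-N2 drops to a single bond. N2-N1 is drawn double on both sides. C7 ends with four different groups: N1, C8, the methyl group and the methoxy group.

All of this can be read from the drawing. Energies and distances belong to the calculation. Here energies are given in electronic energy at B3LYP-D3(BJ)/def2-SVP in the gas phase and a barrier is counted from the complex of the two partners, unless something else is named. Likewise, bond orders are Wiberg bond orders in the IAO basis. The path has a single stage.

Take the two pairs of atoms that must join, N6 with C8 and N1 with C7: how far apart do they stand near the start, and at what energy? 3% of the way along the stretch of the path in which the bonds change, the electronic energy at B3LYP-D3(BJ)/def2-SVP in the gas phase lies 16.6 kcal/mol above the complex of the two partners; N6-C8 measures 2.48 Å (bond order 0.06), N1-C7 measures 2.60 Å (0.05).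

Where does the transition state lie? The transition state is reached at 41% of the stretch of the path in which the bonds change.

How high is it? The calculation finds a 26.6 kcal/mol barrier at B3LYP-D3(BJ)/def2-SVP in the gas phase, in electronic energy, above the complex of the two partners. Beside it stands a 30.8 kcal/mol barrier at ωB97M-V/def2-TZVP//B3LYP-D3(BJ)/def2-SVP in the gas phase, in electronic energy, above the complex of the two partners.

How far have the bond changes come at that transition state? Judged by how far the bond changes have come at the transition state, 35% on average (under 40% early, over 60% late), the transition state is early; the per cent of the stretch says where it lies on the way, which is another measure.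

Look again at N6-C8 and N1-C7: what lengths and bond orders do they have further along the path? 48% of the way along the stretch of the path in which the bonds change, the electronic energy at B3LYP-D3(BJ)/def2-SVP in the gas phase lies 25.9 kcal/mol above the complex of the two partners; N6-C8 measures 2.03 Å (bond order 0.46), N1-C7 measures 2.12 Å (0.41). The point at 48% of that stretch is not the path's end: its energy stands 44.5 kcal/mol above the minimum at the product end of the path. The step has a reaction energy of -18.6 kcal/mol at B3LYP-D3(BJ)/def2-SVP in the gas phase, in electronic energy, between the minima at the two ends of the path.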